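The tert-butyl member, then the trifluoroacetyl member: `CC(C)(C)[C@@:4]1(C(F)(F)F)[CH2:8][C:1](=O)[O:6]1>>CC(C)(C)[C:4](C(F)(F)F)=[O:6].O=[C:1]=[CH2:8]` and `O=C(C(F)(F)F)[C@:4]1(C(F)(F)F)[CH2:8][C:1](=O)[O:6]1>>O=[C:1]=[CH2:8].O=C(C(F)(F)F)[C:4](C(F)(F)F)=[O:6]`

One class holds both reactions shown: taken from left to right as drawn, either one is a [2+2] cycloreversion of a beta-lactone to a ketene and a carbonyl compound.

Same in both: the left-hand side is one molecule, built on a four-membered ring of C4, C8, C1 and O6, with the ring closed by the bond from O6 back to C4. C1 is the lactone carbonyl carbon, its carbonyl oxygen outside the ring. C8 is the ring's methylene. C4 carries a trifluoromethyl group and the group that varies. The right-hand side is two molecules in both members. One is ketene, built from C1, its oxygen and C8, and it is identical for the two members. The other holds C4 and O6. For the tert-butyl member it is a ketone with a tert-butyl group and a trifluoromethyl group on its carbonyl carbon C4. For the trifluoroacetyl member it is a diketone with two adjacent carbonyl carbons, each bearing a trifluoromethyl group.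

Bond changes, the same for both members: C8-C4 breaks and O6-C1 breaks, and the ring is gone. C8-C1 rises to a double bond, and C4-O6 rises to a double bond. The right-hand side has no bond between atoms that were unbonded on the left.

The changed group is tert-butyl in one member and trifluoroacetyl in the other. On both sides of each reaction it is bonded directly to C4, an atom whose bonds change. In the trifluoroacetyl member its carbonyl carbon is next to C4, and its oxygen is further off.

The reaction energies compared are electronic ones, from the single level B3LYP-D3(BJ)/def2-SVP; lower means further towards the negative; at 1.0 kcal/mol or less apart, two reaction energies are too close to call; the four numbers rest on the structures optimised in the gas phase; for both members the reaction energy is taken between the separate, relaxed molecules of the two sides, right-hand side less left-hand side.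

The tert-butyl member has a reaction energy of 31.8 kcal/mol in the gas phase, the trifluoroacetyl member one of 37.5 kcal/mol; the difference comes to 5.7 kcal/mol, and the lower value belongs to the tert-butyl member.

The tert-butyl member's reaction energy in a conductor-like polarizable continuum model of acetonitrile amounts to 32.3 kcal/mol, the trifluoroacetyl member's to 38.3 kcal/mol: a difference of 6.0 kcal/mol, and the tert-butyl member lies lower.

The trifluoroacetyl member's reaction energy less the tert-butyl member's equals the energy of an exchange on paper, in which the trifluoroacetyl member's reaction runs forwards and the tert-butyl member's backwards.

On going from the gas phase to the conductor-like model of acetonitrile the reaction energy of the tert-butyl member shifts by +0.5 kcal/mol, the one of the trifluoroacetyl member by +0.8 kcal/mol; the difference was +5.7 kcal/mol and becomes +6.0 kcal/mol: a change of 0.3 kcal/mol.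

Within the class (170 counted pairs from 138 reactions), the median sizes are 0.4 kcal/mol for the shift of a reaction energy and 0.5 kcal/mol for the change of a difference; in eight pairs out of ten the change stays at 1.0 kcal/mol or less; of 136 pairs with a lower member in the gas phase, that member is still the lower in the conductor-like model of acetonitrile in 129, the other one in none, and the call is too close in 7; that count includes this pair.

For one more pair from the class, estimate the difference in the conductor-like model of acetonitrile by the one in the gas phase; eight times out of ten the two lie within 1.0 kcal/mol; the ranking is kept in 129 of 136 ranked pairs; single reaction energies are shifted no more than differences in this class: 0.4 kcal/mol against 0.5 kcal/mol in the median; the 1.0 kcal/mol reflects how the differences scatter, not how accurate the continuum model is.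

Held against that rule, this pair's difference changes by 0.3 kcal/mol, within the rule's 1.0 kcal/mol; and the tert-butyl member keeps the lower reaction energy from the gas phase to the conductor-like model of acetonitrile.

How often such an estimate holds was counted on some computed cases of the class; for further cases it may hold less often.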